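`Clc1ccccc1[C:10]1=[CH:4][CH2:7][CH:9]=[CH:6][CH2:11]1`

An aryl group with chlorine ortho to its point of attachment sits on C10, the ring neighbour of the reacting carbon C11, in the reaction `Clc1ccccc1[C:10]1=[CH:4][CH2:7][CH:9]=[CH:6][CH2:11]1>>Clc1ccccc1-[c:10]1[cH:4][cH:7][cH:9][cH:6][cH:11]1.[H][H]`. As drawn, from left to right, this step is a loss of dihydrogen from a cyclohexa-1,4-diene to an arene. The reactant consists of a six-membered carbon ring bearing that aryl group as its sole substituent. The two ring double bonds of this molecule are C4-C10 and C6-C9. C7 and C11 are its two methylene carbons, para to each other, and the named hydrogens on them are H7 on C7 and H11 on C11. C7 lies between C4 and C9, each of which bears one hydrogen. C11 lies between C6, which bears one hydrogen, and C10, which bears none. Two molecules stand on the product side. One is a biaryl, in which the ring of the reactant has become a benzene ring joined through C10 to the chlorinated ring. The other is dihydrogen, made up of H7 and H11. The new bond is H7-H11, and the bonds that are lost are H7-C7 and C11-H11. In the benzene ring, C7 and C11 each bear a single hydrogen, and C7-C4, C7-C9, C10-C11 and C11-C6 gain double-bond character. By reaction energy is meant the difference between the separate, relaxed molecules of the two sides; one set of geometries, optimised at B3LYP-D3(BJ)/def2-SVP, serves both levels; all energies are electronic energies in the gas phase. From B3LYP-D3(BJ)/def2-SVP to B3LYP-D3(BJ)/def2-TZVP this step's reaction energy goes from -1.3 kcal/mol to -3.2 kcal/mol: a shift of -1.9 kcal/mol. Among the 117 steps counted for this class, the same change of level shifts the reaction energy by -1.9 kcal/mol in the median, by -2.1 kcal/mol to -1.6 kcal/mol in eight of ten; this step, one of those counted, lies inside that span. On a further step of the class, take 1.9 kcal/mol off its reaction energy at B3LYP-D3(BJ)/def2-SVP to estimate the one at B3LYP-D3(BJ)/def2-TZVP, give or take 0.3 kcal/mol, as far as that span reaches from the median; the margin is on the shift between the two levels alone, not on how accurate either level is. Worked on this step, -1.3 kcal/mol less 1.9 kcal/mol makes -3.2 kcal/mol: the value at B3LYP-D3(BJ)/def2-TZVP, to the tenth.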